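The bonds to be made and broken can be read from the reaction as drawn: `CC[N+:9](=[CH2:8])[O-:3].CO[CH:6]=[CH2:1]>>CC[N:9]1[CH2:8][C@H:6](OC)[CH2:1][O:3]1`. Two bonds form, C8-C6 and O3-C1. The double bond C8-N9 drops to a single bond, and the double bond C6-C1 drops to a single bond as well. On the left, N9 carries a formal positive charge and an ethyl group, and O3 carries a formal negative charge. The other molecule has a methoxy group on C6, and C1 is its methylene end. On the right, both formal charges are gone, and N9, C8, C6, C1 and O3 make up a five-membered ring, with the ethyl group still on N9 and the methoxy group still on C6. The step drawn here, read from left to right, is a 1,3-dipolar cycloaddition of a nitrone to an alkene.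

The saddle point of this step and the minima on both sides were optimised at B3LYP-D3(BJ)/def2-SVP. At that saddle point the reacting atoms form a ring of five atoms, in the exo arrangement. Every other level below is a single point on those geometries. How high is the barrier to this saddle point, and how much energy separates the two sides? How far do these two numbers differ from one level to another? Unless something else is named, barriers are counted from the separated molecules and given in electronic energy, in the gas phase, at B3LYP-D3(BJ)/def2-SVP. Here the step has a barrier of 15.8 kcal/mol above the separated molecules, in electronic energy at B3LYP-D3(BJ)/def2-SVP in the gas phase. It comes with a -25.9 kcal/mol reaction energy between the separate, relaxed molecules of the two sides, in electronic energy at B3LYP-D3(BJ)/def2-SVP in the gas phase.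

The basis set is what changes next, with the functional kept. The step then has a barrier of 14.7 kcal/mol above the separated molecules, in electronic energy at B3LYP-D3(BJ)/6-31G(d)//B3LYP-D3(BJ)/def2-SVP in the gas phase. The two sides are linked by a -28.6 kcal/mol reaction energy between the separate, relaxed molecules of the two sides, in electronic energy at B3LYP-D3(BJ)/6-31G(d)//B3LYP-D3(BJ)/def2-SVP in the gas phase. Going from B3LYP-D3(BJ)/def2-SVP to B3LYP-D3(BJ)/6-31G(d)//B3LYP-D3(BJ)/def2-SVP, in electronic energy in the gas phase, lowers the barrier, counted from the separated molecules, by 1.1 kcal/mol.

Another functional comes next, with the basis set of the optimisation kept. This single point yields a barrier of 18.1 kcal/mol above the separated molecules, in electronic energy at ωB97X-D/def2-SVP//B3LYP-D3(BJ)/def2-SVP in the gas phase. For the two sides it yields a -32.0 kcal/mol reaction energy between the separate, relaxed molecules of the two sides, in electronic energy at ωB97X-D/def2-SVP//B3LYP-D3(BJ)/def2-SVP in the gas phase. Going from B3LYP-D3(BJ)/def2-SVP to ωB97X-D/def2-SVP//B3LYP-D3(BJ)/def2-SVP, in electronic energy in the gas phase, raises the barrier, counted from the separated molecules, by 2.3 kcal/mol.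

Two levels remain, each with another functional and another basis set. The first of them gives a barrier of 19.4 kcal/mol above the separated molecules, in electronic energy at M06-2X/6-311+G(d,p)//B3LYP-D3(BJ)/def2-SVP in the gas phase. Its figure for the two sides is a -30.2 kcal/mol reaction energy between the separate, relaxed molecules of the two sides, in electronic energy at M06-2X/6-311+G(d,p)//B3LYP-D3(BJ)/def2-SVP in the gas phase. Going from B3LYP-D3(BJ)/def2-SVP to M06-2X/6-311+G(d,p)//B3LYP-D3(BJ)/def2-SVP, in electronic energy in the gas phase, raises the barrier, counted from the separated molecules, by 3.6 kcal/mol. The remaining level gives a barrier of 20.6 kcal/mol above the separated molecules, in electronic energy at ωB97M-V/def2-TZVP//B3LYP-D3(BJ)/def2-SVP in the gas phase. Its figure for the two sides is a -29.5 kcal/mol reaction energy between the separate, relaxed molecules of the two sides, in electronic energy at ωB97M-V/def2-TZVP//B3LYP-D3(BJ)/def2-SVP in the gas phase. Going from B3LYP-D3(BJ)/def2-SVP to ωB97M-V/def2-TZVP//B3LYP-D3(BJ)/def2-SVP, in electronic energy in the gas phase, raises the barrier, counted from the separated molecules, by 4.8 kcal/mol.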